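Begin with me at the reactant end of the path, before any bond has started to change. The whole step, as drawn, runs `CC[CH:7]=[C:5]=O.FC(F)(F)C=[C:3]=[O:4]>>CC[C@H:7]1[C:5](=O)[O:4]/[C:3]1=C\C(F)(F)F`. As drawn, from left to right, this step is a [2+2] cycloaddition of two ketenes to a 4-alkylidene beta-lactone (the diketene type).

What are you looking at on the left? You have two ketenes, each a carbon joined by a double bond to a central carbon, which is joined by a double bond to an oxygen. In the ketene `CC[CH:7]=[C:5]=O`, C7 is double-bonded to C5, and C5 is double-bonded to an oxygen that carries no label. C7 bears an ethyl group and one hydrogen. C5, the central carbon, bears nothing beyond its two double bonds. In the ketene `[O:4]=[C:3]=CC(F)(F)F`, C3 is the central carbon and O4 is its oxygen. On its other side, C3 is double-bonded to a carbon that bears one hydrogen and a trifluoromethyl group. So the ethyl group sits directly on a reacting atom, C7, and the trifluoromethyl group sits one carbon away from C3.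

Now walk to the other end of the path. What does the product look like? The molecule `CC[C@H:7]1[C:5](=O)[O:4]/[C:3]1=C\C(F)(F)F` holds a four-membered ring. Walk round it: C7 to C5, C5 to O4, O4 to C3, and C3 back to C7.

Which bonds have to change between those two ends? Two bonds form. C7-C3 is a new bond, and it joins the carbon with the ethyl group to the central carbon of the other ketene. C5-O4 is a new bond too, and it joins the central carbon of the ketene with the ethyl group to the oxygen of the other ketene. C7-C5 drops to a single bond. C3-O4 drops to a single bond. Both of those stay on as sides of the ring, so nothing breaks outright.

And what stays as it was? C5 keeps its unlabelled oxygen, now a carbonyl group outside the ring. C3 keeps its double bond to the carbon with the trifluoromethyl group, now the alkylidene group outside the ring. C7 keeps its ethyl group and its hydrogen, and the drawn product gives it a defined configuration.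

So how far have the two new bonds come at the saddle point of this step, and where does that place it among its like?

Counted from the complex of the two partners, the energies are electronic, at B3LYP-D3(BJ)/def2-SVP in the gas phase; how far a bond has come is measured by the share made of its change in Wiberg bond order from end to end of the path. 17.6 kcal/mol up to the saddle point, -25.5 kcal/mol from end to end of the path. At the saddle point C7-C3 measures 1.72 Å (bond order 0.64) and C5-O4 measures 2.40 Å (bond order 0.12). 39%: so far, on the mean, the two forming bonds have come at the saddle point; over 251 steps of the class, computed alike, the median is 33%, and the middle eight tenths run from 26% to 44%: this step lies inside that span. These steps split at their median reaction energy, -30.8 kcal/mol: the more downhill half has its saddle points at a median of 28%, the other half at 39%: in this class the bonds have come less far at the saddle points of the more downhill steps; this step is of the less downhill half. Its class beside two others computed alike, in the order of their median reaction energies; each gives that median and the median of how far the bonds have come at the saddle points: a diimide reduction of an alkyne, 67 steps: -89.5 kcal/mol, 15%; this step's class, 251 steps: -30.8 kcal/mol, 33%; a loss of carbon dioxide from a 1,3,4-oxathiazol-2-one to a nitrile sulfide, 44 steps: +8.6 kcal/mol, 62%. Over the steps of this step's class the bond in C7-C3's place is the further along at the saddle point in 97 of every 100, the one in C5-O4's place in 0; in 3 the two are level or no call can be made; in this step C7-C3 is the further along. A next step of this step's class has 11 points to allow for around the class's median: eight of ten or more of its steps keep within that; less far the more downhill that next step is.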